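Put yourself where the forecaster stood. It could see the two structures, the bonds that change, the level of theory and the medium. It could see no energy, no distance and no charge from the calculation. You get the same drawing: `N#CC[N+:1]#[C-:10].Cl[c:4]1[n:9][n:2][c:5](Cl)[n:7][n:3]1>>N#CC[N:1]=[C:10]1[C@@:4]2(Cl)[N:9]=[N:2][C@:5]1(Cl)[N:7]=[N:3]2`.

As drawn, from left to right, this step is a [4+1] cycloaddition of an isocyanide to a 1,2,4,5-tetrazine.

Partner A is `[C-:10]#[N+:1]CC#N`, which bears N1 and C10, and partner B is `Cl[c:4]1[n:9][n:2][c:5](Cl)[n:7][n:3]1`, which bears N2, N3, C4, C5, N7 and N9.

Read the drawing with me. Partner B is a six-membered ring of two carbons and four nitrogens, with a chlorine on each carbon. C4 and C5 stand across that ring from each other. C4 is joined to N3 and N9, and C5 is joined to N2 and N7. Partner A ends in C10, which is bonded to N1, and N1 carries a methylene group with a cyano group at its far end. As drawn, N1 has a formal plus charge and C10 a formal minus charge. Two bonds form, C10-C4 and C10-C5, both at the same carbon. Nothing is drawn as breaking. On the product side, C10 bridges the two former ring carbons and carries a double bond to N1.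

What would you reason from there? The forecaster pictured C10 as a carbene-like centre with a lone pair and an empty orbital. The forecaster reasoned that the electron-poor ring would accept that lone pair at C4 and C5, and that the two chlorines would sharpen this. It thought the cyanomethyl group would dampen the nucleophilicity of C10 somewhat. The forecaster concluded that the barrier should be moderate.

And how would the two new bonds share the work? The forecaster reasoned that a lone-pair attack on one ring carbon would open the event, and that the other bond would form through the empty orbital of C10. The forecaster expected C10-C4 to be the shorter contact at the transition state and C10-C5 the longer one. The forecaster judged that the ring would still be largely planar and the isocyanide only beginning to bend, and it concluded that the transition state would be central.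

Turn now to the calculation, and begin with the path itself. Along the path the bonds change in one stage.

What about the frontier orbitals? Here you meet the HOMO of partner A at -8.9 eV at B3LYP-D3(BJ)/def2-SVP beside the LUMO of partner B at -3.8 eV at B3LYP-D3(BJ)/def2-SVP. Across the pair, the gap from the HOMO of partner A to the LUMO of partner B at B3LYP-D3(BJ)/def2-SVP, 5.1 eV, is smaller than the gap from the HOMO of partner B to the LUMO of partner A at B3LYP-D3(BJ)/def2-SVP, 6.7 eV.

How close are the carbons at the saddle point? The optimised structure has a C10-C4 distance of 2.08 Å at the transition state. The forecast of 2.05 Å for C10-C4 is 0.03 Å shorter than the calculated value and counts as a hit. The other new contact comes out as a C10-C5 distance of 1.99 Å. The forecast of 2.45 Å for C10-C5 is 0.46 Å longer than the calculated value. The guess that C10-C4 would be the shorter contact does not hold, though C4 and C5 are equivalent in partner B. For comparison, the path ends with a C10-C4 distance of 1.56 Å at the product end of the path and a C10-C5 distance of 1.57 Å.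

How far have the bonds come in electronic terms? Charges are IAO charges and bond orders are Wiberg bond orders in the IAO basis, at B3LYP-D3(BJ)/def2-SVP. The two new contacts show a bond order of 0.34 for C10-C4 at the transition state and a bond order of 0.40 for C10-C5. Around C4 the ring has a bond order of 1.20 for C4-N3 and a bond order of 1.20 for C4-N9. Around C5 it has a bond order of 1.18 for N7-C5 and a bond order of 1.18 for C5-N2. The nitrogen pairs show a bond order of 1.60 for N3-N7 and a bond order of 1.60 for N2-N9, and the bond from partner A's terminal carbon has a bond order of 2.49 for C10-N1. Expressed as progress, C10-C4 stands at 40% of its change in bond order, and C10-C5 stands at 47% of its change in bond order. On average the two forming bonds stand at 43% of their change in bond order.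

That brings you to the saddle point as a whole. The blind forecast that the transition state would be central holds: this is a central transition state.

Where does the charge sit? On the carbon of partner A you have C10 with a charge of -0.07 e at the reactant end of the path, and then C10 with a charge of 0.11 e at the transition state. On the ring you have C4 with a charge of 0.19 e at the reactant end of the path, and then C4 with a charge of 0.14 e at the transition state. The opposite ring carbon shows C5 with a charge of 0.19 e at the reactant end of the path, and then C5 with a charge of 0.15 e at the transition state.

What remains is the energy. Here the level is ωB97X-D/def2-TZVP//B3LYP-D3(BJ)/def2-SVP in the gas phase, energies are told in electronic energy and a barrier is measured from the complex of the two partners, save where something else is named. For the whole step you get a -1.3 kcal/mol reaction energy at ωB97X-D/def2-TZVP//B3LYP-D3(BJ)/def2-SVP in the gas phase, in electronic energy, between the minima at the two ends of the path. The climb comes out as a barrier of 22.3 kcal/mol at ωB97X-D/def2-TZVP//B3LYP-D3(BJ)/def2-SVP in the gas phase, in electronic energy, above the complex of the two partners. The blind forecast of 17.0 kcal/mol for the barrier in electronic energy above the complex of the two partners at ωB97X-D/def2-TZVP//B3LYP-D3(BJ)/def2-SVP in the gas phase lies 5.3 kcal/mol under the calculated value.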